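I take the drawing in front of me: `c1ncn(c1)CCSc1n(c2cc([c:2]([Cl:8])cc2n1)C(OC)=O)C.c1c[n-:3]cc1>>n1c2c(cc([c:2](c2)-[n:3]2cccc2)C(=O)OC)n(C)c1SCCn1ccnc1.[Cl-:8]`. The forecaster reasoned that the ester group beside C2 would be the main activator, because it could take up negative charge. I commit to what the drawing itself says. In the substrate C2 bears Cl8, and in the pyrrolide N3 carries the formal negative charge. In the product C2 bears N3, and Cl8 leaves as chloride. So C2-N3 forms and C2-Cl8 breaks. The imidazole ring on the side chain and the fused five-membered ring carry neither of these two bonds. The drawing shows an attack of an anion on an aromatic carbon that bears a halogen.

Now I go on with the forecaster, one thought at a time. It thought the fused ring system would offer only modest further help. The forecaster judged chloride a fair leaving group. It reasoned that pyrrolide would be a fairly weak nucleophile, since its charge would be spread over its ring. The forecaster argued that the two partners would bind each other well before any bond changes. It expected part of that binding to be given up at the saddle point. The forecaster concluded that these costs should set the height of the barrier. The forecaster reasoned that displacement at an aromatic carbon would need much bonding to the nucleophile before the chlorine could go. It expected C2-N3 in the transition structure to be clearly longer than a finished bond. It expected C2-Cl8 to be moderately stretched there.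

I turn to the calculation now. The measure is gas-phase electronic energy, from the partners' complex, unless said otherwise. Behind both geometries and energies stands OrbMol v2, a neural network potential. How high is the climb? This step carries a 30.1 kcal/mol barrier, and the blind guess of 20.0 kcal/mol for the barrier ended up 10.1 kcal/mol too low. How do the two sides compare? Next comes a -23.7 kcal/mol reaction energy from one end of the path to the other, where the products remain together as one complex. The path started from a single starting conformer.

Now I take the bonds one at a time. GFN2-xTB provided both the charges and the Wiberg bond orders. I begin with the new bond. The optimised structure at the transition state has C2-N3 at 2.01 Å at the saddle point, and the forecast of 1.85 Å for C2-N3 lay 0.16 Å too short. That same structure carries a C2-N3 bond order of 0.40. The product has C2-N3 measuring 1.42 Å at the path's end. Then the bond to chlorine. The reactant shows C2-Cl8 at 1.75 Å at the path's reactant end. The saddle point carries a C2-Cl8 bond order of 0.92 at the transition state. The same saddle point has C2-Cl8 measuring 1.78 Å in the transition structure, and the guess of 2.10 Å for C2-Cl8 lay 0.32 Å too long. The potential stands in for ωB97M-V/def2-TZVPD. To match DFT on steps of this kind, the energy of the saddle point was lowered by three tenths of a kcal/mol.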